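`COC(=O)[CH:5]=[N+:7]=[N-:8].CN(C)[CH:4]=[CH2:3]`

The bonds change in a ring of five atoms: C5, N7 and N8 from the diazo ester `COC(=O)[CH:5]=[N+:7]=[N-:8]`, and C3 and C4 from the enamine `CN(C)[CH:4]=[CH2:3]`. C5 carries the methyl ester group and a hydrogen. N7 sits in the middle of the diazo unit and bears the formal positive charge, while N8 is the terminal nitrogen with the formal negative charge. On the other partner, C3 is the methylene end of the double bond and C4 is the carbon that holds the dimethylamino group.

The product is `COC(=O)[C@H:5]1[N:7]=[N:8][CH2:3][C@H:4]1N(C)C`, a five-membered ring with two adjacent nitrogens. Two new bonds are needed to get there. C5-C4 forms, joining the ester-bearing carbon to the amine-bearing carbon. N8-C3 forms, joining the terminal nitrogen to the methylene end. Inside the partners, C5-N7 drops to a single bond and C4-C3 drops to a single bond, and in the drawn product the double bond of the ring lies between N7 and N8.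

That leaves three questions for anyone planning to use this cycloaddition. How high is the climb? Where on the path does the transition state lie? And do the two new bonds close side by side, or does one of them run in front of the other?

Two conventions are needed to read the path. For the energies, what follows is electronic energy at B3LYP-D3(BJ)/def2-SVP in the gas phase wherever nothing else is named, with each barrier counted from the complex of the two partners. For the bonds, by bond order is meant the Wiberg bond order in the IAO basis.

Now walk from the reactant end. The thing to look at on the way up is the pair of gaps across which the new bonds must close, one between two carbons and one between nitrogen and carbon. In the calculation, at 23% of the stretch of the path in which the bonds change the electronic energy at B3LYP-D3(BJ)/def2-SVP in the gas phase is 21.0 kcal/mol above the complex of the two partners, with C5-C4 at 2.59 Å (bond order 0.11), N8-C3 at 2.24 Å (0.23).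

Where does the top come? On this path the transition state lies at 42% of the stretch of the path in which the bonds change. The height of that top is a 24.6 kcal/mol barrier in electronic energy above the complex of the two partners at B3LYP-D3(BJ)/def2-SVP in the gas phase. With the energy recomputed on the same geometries, the result is a 29.4 kcal/mol barrier in electronic energy above the complex of the two partners at ωB97M-V/def2-TZVP//B3LYP-D3(BJ)/def2-SVP in the gas phase.

What about the sequence of the two closures? Over the whole course, along the path C5-C4 lags behind N8-C3.

What remains is the product end, where the same two contacts and the energy tell how the ring stands once the changes are all but done: at 99% of the stretch of the path in which the bonds change the electronic energy at B3LYP-D3(BJ)/def2-SVP in the gas phase is 3.9 kcal/mol below the complex of the two partners, with C5-C4 at 1.75 Å (bond order 0.83), N8-C3 at 1.50 Å (0.98).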